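`N#Cc1cccc([N:3]=[N+:7]=[N-:5])c1.C[C:6]([N+](=O)[O-])=[CH2:4]`

The ring in which the bonds change has five atoms: N3, N7 and N5 of the azide, with C4 and C6 of the other partner. In the azide `N#Cc1cccc([N:3]=[N+:7]=[N-:5])c1`, N3 is bonded to a benzene ring that has a cyano group in the meta position, N7 carries the formal positive charge and N5, at the open end of the chain, carries the formal negative charge. In `[CH2:4]=[C:6](C)[N+](=O)[O-]`, C6 bears a methyl group and a nitro group, and C4 is the methylene end of the carbon-carbon double bond.

Which bonds have to change to reach the product? Two bonds form, N3-C4 and N5-C6, so the nitrogen that bears the aryl group is joined to the methylene end, and the terminal nitrogen to the carbon that bears the nitro group. N3-N7 drops to a single bond. C4-C6 drops to a single bond. In the drawing, N7-N5 is a double bond on both sides of the arrow. The product `C[C@@:6]1([N+](=O)[O-])[CH2:4][N:3](c2cccc(C#N)c2)[N:7]=[N:5]1` has all five atoms in one ring, with C6 as a stereocentre that holds the methyl and nitro groups. None of the changing bonds touches the cyano group, the nitro group or the methyl group.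

Where on the path does the transition state lie? Two conventions apply to everything below. What follows is electronic energy at B3LYP-D3(BJ)/def2-SVP in the gas phase wherever nothing else is named, with each barrier counted from the complex of the two partners. Likewise, the bond orders are of Wiberg's kind, in the IAO basis and the charges are IAO charges. The path is followed here from the reactant end. The two pairs of atoms to look at are N3 with C4 and N5 with C6, and at 3% of the stretch of the path in which the bonds change the electronic energy at B3LYP-D3(BJ)/def2-SVP in the gas phase is 9.9 kcal/mol above the complex of the two partners, with N3-C4 at 2.44 Å (bond order 0.08), N5-C6 at 2.66 Å (0.04). The next place to look is the saddle point itself, where the transition state comes at 44% of the stretch of the path in which the bonds change. Judged by how far the bond changes have come, the transition state is early.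

How high is that saddle point? The climb to it comes out as a barrier in electronic energy above the complex of the two partners at B3LYP-D3(BJ)/def2-SVP in the gas phase that comes to 19.2 kcal/mol. Beside it stands a barrier in electronic energy above the complex of the two partners at ωB97M-V/def2-TZVP//B3LYP-D3(BJ)/def2-SVP in the gas phase that comes to 22.5 kcal/mol.

What do the atoms of the ring look like on the product side of the saddle point? The same two pairs of atoms stay in view, and at 51% of the stretch of the path in which the bonds change the electronic energy at B3LYP-D3(BJ)/def2-SVP in the gas phase is 18.8 kcal/mol above the complex of the two partners, with N3-C4 at 2.00 Å (bond order 0.46), N5-C6 at 2.13 Å (0.39).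

Do the two new bonds change together, or one after the other? Each of them has its own mark on the path. N3-C4 is half changed at 52% of the stretch of the path in which the bonds change, and N5-C6 is half changed at 58% of that stretch.

And how many stages does the whole passage from the two partners to the five-membered ring have? The path has a single stage.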